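In `COC(=O)C[C:3]([CH2:6][O:2][CH:5]=[CH2:8])=[CH2:9]` an oxygen atom, O2, links two unsaturated fragments. On one side it carries a vinyl group, C5 and C8. On the other side it is bonded to the methylene C6, which sits on the alkene carbon C3. C3 holds the terminal methylene C9 and also a methylene arm that ends in a methyl ester group. The ester takes no part in the bond changes as drawn; it is a substituent on C3, one carbon removed from it. The two chain ends, C8 and C9, are both unsubstituted methylene carbons.

The product `COC(=O)C[C:3](=[CH2:6])[CH2:9][CH2:8][CH:5]=[O:2]` tells what has to happen. C8-C9 forms and O2-C6 breaks. C5-O2 rises to a double bond, giving an aldehyde, and C6-C3 rises to a double bond, so that the ester-bearing arm again stands on an alkene carbon. C8-C5 drops to a single bond, and C3-C9 drops to a single bond. At the saddle point the reacting atoms form a ring of six atoms in a chair shape. The structures of this case, the saddle point included, were optimised at B3LYP-D3(BJ)/def2-SVP in the gas phase, and the other levels discussed are single points on them.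

A barrier quoted for such a step always belongs to some level. How high is it here, and how does the number differ when the level is changed? On conventions, barriers are counted from the reactant at its lowest located minimum; unless something else is named they are given in electronic energy, in the gas phase, at B3LYP-D3(BJ)/def2-SVP.

The shifts come before the absolute values. With the same functional and the other basis set, set against B3LYP-D3(BJ)/def2-SVP, B3LYP-D3(BJ)/def2-TZVP//B3LYP-D3(BJ)/def2-SVP moves the barrier, counted from the reactant at its lowest located minimum, by 0.2 kcal/mol, which counts as about the same, both in electronic energy in the gas phase. With the original basis set and the other functional, set against B3LYP-D3(BJ)/def2-SVP, ωB97X-D/def2-SVP//B3LYP-D3(BJ)/def2-SVP raises the barrier, counted from the reactant at its lowest located minimum, by 7.3 kcal/mol, both in electronic energy in the gas phase. These statements concern these levels and this one saddle point only.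

As for the barriers themselves, taken in that order of levels, on the geometries optimised at B3LYP-D3(BJ)/def2-SVP, the saddle point's and those of the minima on both sides, the barrier in electronic energy above the reactant at its lowest located minimum in the gas phase comes to 25.8 kcal/mol at B3LYP-D3(BJ)/def2-SVP, 26.0 kcal/mol at B3LYP-D3(BJ)/def2-TZVP and 33.1 kcal/mol at ωB97X-D/def2-SVP.

What of the energy difference between the two sides? For the geometry's own level the result is a reaction energy of -17.2 kcal/mol in electronic energy between the separate, relaxed molecules of the two sides at B3LYP-D3(BJ)/def2-SVP in the gas phase. The second level yields a reaction energy of -16.1 kcal/mol in electronic energy between the separate, relaxed molecules of the two sides at B3LYP-D3(BJ)/def2-TZVP//B3LYP-D3(BJ)/def2-SVP in the gas phase. The third level yields a reaction energy of -18.4 kcal/mol in electronic energy between the separate, relaxed molecules of the two sides at ωB97X-D/def2-SVP//B3LYP-D3(BJ)/def2-SVP in the gas phase.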